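`C[Si](C)(C)[C:5]#[N+:9][O-:8].CC/[CH:3]=[CH:4]/C=O`

Two bonds have to be made in this case, C5-C4 and O8-C3, and none has to be broken outright. The reaction as a whole is `C[Si](C)(C)[C:5]#[N+:9][O-:8].CC/[CH:3]=[CH:4]/C=O>>CC[C@@H:3]1[O:8][N:9]=[C:5]([Si](C)(C)C)[C@H:4]1C=O`. The first partner, `C[Si](C)(C)[C:5]#[N+:9][O-:8]`, carries a trimethylsilyl group on C5; C5 is drawn with a triple bond to N9, which bears a formal positive charge, and N9 is linked to O8, which bears the formal negative charge. The second partner, `CC/[CH:3]=[CH:4]/C=O`, has a carbon-carbon double bond in which C3 bears the ethyl group and C4 bears the aldehyde group.

In the product, `CC[C@@H:3]1[O:8][N:9]=[C:5]([Si](C)(C)C)[C@H:4]1C=O`, the atoms C3, O8, N9, C5 and C4 make up a ring of five. C5-N9 drops to a double bond. C4-C3 drops to a single bond. The silyl group remains on C5, and the ethyl and aldehyde groups stand on neighbouring ring carbons, C3 and C4.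

The drawn structures settle which atoms become joined. They leave open several matters that only a computed path can address. How are the two new bonds placed relative to one another along the path? Where on the path does the transition state lie? How high is the barrier, and does the answer depend on the level at which the energy is evaluated? What the calculation does fix about the saddle point's shape is that the reacting atoms form a ring of five atoms, with the aldehyde carbonyl group s-trans to the reacting C4-C3 double bond.

Two conventions are needed for the walk from the reactant end to the product end. For the energies, what follows is electronic energy at B3LYP-D3(BJ)/def2-SVP in the gas phase wherever nothing else is named, with each barrier counted from the complex of the two partners. For the bonding, the bond orders are of Wiberg's kind, in the IAO basis and the charges are IAO charges.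

At the reactant end of the path, the things to look at are the two distances across which the partners face each other, carbon to carbon and oxygen to carbon, and the energy that goes with them. In the calculation, 1% into the stretch of the path in which the bonds change, the electronic energy at B3LYP-D3(BJ)/def2-SVP in the gas phase stands at 9.1 kcal/mol above the complex of the two partners; C5-C4 is 2.66 Å long (bond order 0.04), O8-C3 is 2.46 Å long (0.07).

The next thing to locate is the top of the profile. On that score, the transition state comes at 45% of the stretch of the path in which the bonds change. The height of the saddle point is a barrier in electronic energy above the complex of the two partners at B3LYP-D3(BJ)/def2-SVP in the gas phase that comes to 20.0 kcal/mol. Evaluating the energy again on the same geometries yields a barrier in electronic energy above the complex of the two partners at ωB97M-V/def2-TZVP//B3LYP-D3(BJ)/def2-SVP in the gas phase that comes to 21.6 kcal/mol.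

Beyond the saddle point the attention goes to the product end, where the five ring atoms are joined as drawn, and again to the same two distances and their bond orders. There, 100% into the stretch of the path in which the bonds change, the electronic energy at B3LYP-D3(BJ)/def2-SVP in the gas phase stands at 8.9 kcal/mol below the complex of the two partners; C5-C4 is 1.61 Å long (bond order 0.91), O8-C3 is 1.54 Å long (0.86).

What remains is the relative timing of the two ring-closing bonds, which two points of the path do not show by themselves. On this the analysis of the whole path is explicit: along the path O8-C3 and C5-C4 change together.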